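Notes to self on this fragmentation. The reactant `[H]/N=[CH:3]\[C:8](=N/[H])[C:5](=O)[OH:1]` is a short chain. C8 sits in the middle and carries its own imine nitrogen. On one side C8 is bonded to C3, an imine carbon with one hydrogen. On the other side it is bonded to C5, the acid carbon, which holds a carbonyl oxygen and the hydroxyl oxygen O1. O1 and C3 are linked only through C5 and C8 at the start.

The products are `N=[C:8]=[C:5]=O` and `[H]/N=[CH:3]\[OH:1]`. Reading the labels across: O1 ends up on C3 with its hydrogen still attached, so C3-O1 forms. C8-C3 breaks, which releases the imine carbon from the chain. C5-O1 breaks, which takes the hydroxyl group off the acid carbon. What stays behind is C8 and C5 with their nitrogen and oxygen, and C5-C8 rises to a double bond. The whole hydroxyl group is handed from C5 to C3 while C3 leaves C8. At the saddle point the reacting atoms O1, C5, C8 and C3 form a ring of four atoms.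

Two bonds break and one new bond forms in the same step. How high is the climb, and where does the product side end up? The convention for these notes: unless something else is named, an energy here is an electronic energy at B3LYP-D3(BJ)/def2-SVP in the gas phase, and a barrier is counted from the minimum at the reactant end of the path. For the climb the calculation gives a barrier of 92.2 kcal/mol in electronic energy above the minimum at the reactant end of the path at B3LYP-D3(BJ)/def2-SVP in the gas phase. For the far end of the path it gives a reaction energy of 54.8 kcal/mol in electronic energy between the minima at the two ends of the path at B3LYP-D3(BJ)/def2-SVP in the gas phase.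

Now the point of these notes: how much do these numbers move when the saddle point and the minima on both sides are kept as optimised and only the level of the energy changes? I go through the functionals one after another.

Same functional and same basis set, with the dispersion correction left off: going from B3LYP-D3(BJ)/def2-SVP to B3LYP/def2-SVP//B3LYP-D3(BJ)/def2-SVP, in electronic energy in the gas phase, moves the barrier, counted from the minimum at the reactant end of the path, by 0.1 kcal/mol, which counts as about the same. The product side then comes out as a reaction energy of 53.3 kcal/mol in electronic energy between the minima at the two ends of the path at B3LYP/def2-SVP//B3LYP-D3(BJ)/def2-SVP in the gas phase.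

Next functional, and a triple-zeta basis set with it: going from B3LYP-D3(BJ)/def2-SVP to M06-2X/def2-TZVP//B3LYP-D3(BJ)/def2-SVP, in electronic energy in the gas phase, raises the barrier, counted from the minimum at the reactant end of the path, by 3.6 kcal/mol. Its value for the far end is a reaction energy of 56.4 kcal/mol in electronic energy between the minima at the two ends of the path at M06-2X/def2-TZVP//B3LYP-D3(BJ)/def2-SVP in the gas phase.

Third functional, same triple-zeta basis set: going from B3LYP-D3(BJ)/def2-SVP to ωB97M-V/def2-TZVP//B3LYP-D3(BJ)/def2-SVP, in electronic energy in the gas phase, raises the barrier, counted from the minimum at the reactant end of the path, by 3.2 kcal/mol. Here the calculation gives a reaction energy of 57.0 kcal/mol in electronic energy between the minima at the two ends of the path at ωB97M-V/def2-TZVP//B3LYP-D3(BJ)/def2-SVP in the gas phase.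

For quick look-up later, all four barriers in one line: on the geometries optimised at B3LYP-D3(BJ)/def2-SVP, the saddle point's and those of the minima on both sides, the barrier in electronic energy above the minimum at the reactant end of the path in the gas phase comes to 92.3 kcal/mol at B3LYP/def2-SVP, 95.9 kcal/mol at M06-2X/def2-TZVP, 95.4 kcal/mol at ωB97M-V/def2-TZVP and 92.2 kcal/mol at B3LYP-D3(BJ)/def2-SVP.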